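What does it cost to pass from left to right in `O=C(C(F)(F)F)[C:3]1=[CH:13][CH2:12][CH2:10][CH:4]=[CH:2]1.C[C:1]#[C:7]C>>O=C(C(F)(F)F)[c:3]1[cH:13][cH:12][cH:10][cH:4][cH:2]1.C/[CH:1]=[CH:7]\C`, and what does the saddle point look like on the way?

As drawn, from left to right, this step is a transfer of two hydrogens from a cyclohexadiene to an alkyne, drawn as one step.

Partner A is `O=C([C:3]1=[CH:13][CH2:12][CH2:10][CH:4]=[CH:2]1)C(F)(F)F`, which bears C2, C3, C4, H10, H12, C10, C12 and C13, and partner B is `C[C:1]#[C:7]C`, which bears C1 and C7.

The ring of partner A has six atoms. C12 carries H12 and C10 carries H10, and these two carbons are joined to each other. C3 bears the trifluoroacetyl group, and C1 and C7 of partner B each carry a methyl group. As drawn, H12-C1 and H10-C7 form, while H12-C12 and C10-H10 break. The ring of partner A ends as a benzene ring, and the triple bond of partner B ends as a double bond.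

Two things have to be known ahead of any energy. Where do the four bonds stand at the saddle point, and do they move as pairs? The optimised structure has 1.42 Å for H12-C1 and 1.53 Å for H10-C7 and 1.30 Å for H12-C12 and 1.24 Å for C10-H10 at the transition state. For comparison, the reactant side has H12-C12 at 1.11 Å at the reactant end of the path and C10-H10 at 1.10 Å.

Lengths alone give no measure of progress, and bond orders are needed. Here, by bond order is meant the Wiberg bond order in the IAO basis, by charge the IAO charge, at B3LYP-D3(BJ)/def2-SVP. How far has each new bond come? H12-C1 has covered 39% of the way to its product bond order at the transition state, and H10-C7 has covered 30% of the way to its product bond order. And each old bond? H12-C12 has covered 42% of the way to its product bond order, and C10-H10 has covered 33% of the way to its product bond order.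

Has either hydrogen given up its old bond further than it has made its new one? At the transition state, H12-C12 and H12-C1 are about equally far along, and at the transition state, C10-H10 and H10-C7 are about equally far along. Across all four bonds, the four forming and breaking bonds have made 36% of their change in bond order on average at the transition state, and the calculation assigns a synchronicity of 0.92 at the transition state.

Where does this place the saddle point? The transition state is early, and along the path the bonds change in one stage. Do the two new bonds move as a pair, and the two old ones? Along the path H12-C1 and H10-C7 change together, and along the path H12-C12 and C10-H10 change together.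

Now the energies: unless the sentence names something else, read every energy as electronic energy with zero-point energy at ωB97M-V/def2-TZVP on geometries from B3LYP-D3(BJ)/def2-SVP in the gas phase and every barrier as measured from the separated molecules.

What does it cost to bend each partner into shape? The electronic distortion energy of partner B at B3LYP-D3(BJ)/def2-SVP in the gas phase, 15.6 kcal/mol, is smaller than that of partner A, 27.9 kcal/mol. Against this cost stands an electronic interaction energy of -19.3 kcal/mol between the two distorted partners at the transition state at B3LYP-D3(BJ)/def2-SVP in the gas phase.

How high is the pass, and does the answer hold across functionals? Keeping the structures of the saddle point and of the minima on both sides as B3LYP-D3(BJ)/def2-SVP gave them, the barrier in electronic energy with zero-point energy above the separated molecules in the gas phase is 21.3 kcal/mol at B3LYP-D3(BJ)/def2-SVP, 23.9 kcal/mol at B3LYP-D3(BJ)/6-31G(d), 21.8 kcal/mol at PBE0-D3(BJ)/def2-TZVP, 30.2 kcal/mol at ωB97X-D/def2-TZVP and 32.6 kcal/mol at ωB97M-V/def2-TZVP.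

Where does the step end? The calculation places the end of the step at a reaction energy of -40.9 kcal/mol at ωB97M-V/def2-TZVP//B3LYP-D3(BJ)/def2-SVP in the gas phase, in electronic energy with zero-point energy, between the separate, relaxed molecules of the two sides.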